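A: Start from the drawing: `CC[S@:1](=O)[O:9][CH2:8][C:4]#[C:3]c1ccc(C)cc1>>CC[S:1](=O)(=[O:9])[C:3](c1ccc(C)cc1)=[C:4]=[CH2:8]`. On the left, S1 carries an ethyl group, an oxo oxygen and O9. O9 links S1 to the methylene carbon C8, and C8 stands on the alkyne carbon C4. The other alkyne carbon, C3, carries a phenyl ring with a methyl group at its para position.

B: And on the right?

A: S1 keeps its ethyl group and now holds C3 and two oxo oxygens. C3 keeps its ring and is doubly bonded to C4, and C4 is doubly bonded to the methylene carbon C8. So C3-S1 forms and C8-O9 breaks. As drawn, from left to right, this step is a [2,3] rearrangement of a propargyl sulfinate to an allenyl sulfone.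

B: Does O9 leave the molecule altogether?

A: As drawn, it stays on S1. O9 starts singly bonded to S1 and ends doubly bonded to it. C4-C8 rises to a double bond, and C3-C4 goes from triple to double. At the transition state the reacting atoms form a ring of five atoms: S1, O9, C8, C4 and C3.

B: How high is that saddle point, then? And which of its several correct numbers do we call the barrier? What changes from one kind of energy to the next?

A: First we fix the setting, unless another is named: electronic energy, ωB97M-V/def2-TZVP//B3LYP-D3(BJ)/def2-SVP, the gas phase, with a barrier measured from the reactant at its lowest located minimum. The calculation gives a 28.0 kcal/mol barrier above the reactant at its lowest located minimum, in electronic energy at ωB97M-V/def2-TZVP//B3LYP-D3(BJ)/def2-SVP in the gas phase.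

B: What about zero-point energy?

A: With it, the step has a 27.2 kcal/mol barrier above the reactant at its lowest located minimum, in electronic energy with zero-point energy at ωB97M-V/def2-TZVP//B3LYP-D3(BJ)/def2-SVP in the gas phase.

B: And enthalpy?

A: For enthalpy the step has a 26.7 kcal/mol barrier above the reactant at its lowest located minimum, in enthalpy at ωB97M-V/def2-TZVP//B3LYP-D3(BJ)/def2-SVP in the gas phase.

B: Now free energy, with every mode harmonic.

A: Here we have a 29.1 kcal/mol barrier above the reactant at its lowest located minimum, in free energy (harmonic, 1 atm) at ωB97M-V/def2-TZVP//B3LYP-D3(BJ)/def2-SVP in the gas phase.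

B: And with the low modes treated after Grimme?

A: That treatment brings a 28.3 kcal/mol barrier above the reactant at its lowest located minimum, in free energy (low modes after Grimme, 1 atm) at ωB97M-V/def2-TZVP//B3LYP-D3(BJ)/def2-SVP in the gas phase.

B: Which choice remains?

A: The standard state. The standard state of a free energy of dissolved species is the reference concentration to which every species is referred. With the harmonic treatment, the molar standard state brings a 29.1 kcal/mol barrier above the reactant at its lowest located minimum, in free energy (harmonic, 1 M) at ωB97M-V/def2-TZVP//B3LYP-D3(BJ)/def2-SVP in the gas phase. With the low modes after Grimme, it brings a 28.3 kcal/mol barrier above the reactant at its lowest located minimum, in free energy (low modes after Grimme, 1 M) at ωB97M-V/def2-TZVP//B3LYP-D3(BJ)/def2-SVP in the gas phase.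

B: Where does the step lead?

A: The path has a reaction energy of -12.2 kcal/mol between the minima at the two ends of the path, in electronic energy at ωB97M-V/def2-TZVP//B3LYP-D3(BJ)/def2-SVP in the gas phase. It also has a reaction energy of -0.6 kcal/mol between the minima at the two ends of the path, in electronic energy at B3LYP-D3(BJ)/def2-SVP in the gas phase.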